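The tert-butoxy member: `CO[C:2]1=[C:1](OC(C)(C)C)[CH2:8][S:6](=O)(=O)[CH2:4]1>>CO[C:2]([C:1](OC(C)(C)C)=[CH2:8])=[CH2:4].O=[S:6]=O`. The fluoro member: `CO[C:2]1=[C:1](F)[CH2:8][S:6](=O)(=O)[CH2:4]1>>CO[C:2]([C:1](F)=[CH2:8])=[CH2:4].O=[S:6]=O`. The pair shown is made of two reactions of a single class: from left to right as drawn, a cheletropic loss of sulfur dioxide from a 3-sulfolene to a diene each time.

The single change between the two structures is the group on C1: a tert-butoxy group, bound through its oxygen atom, in the tert-butoxy member, and a fluorine atom in the fluoro member. On the left-hand side of each reaction stands one molecule, a five-membered ring of C1, C2, C4, S6 and C8, in which S6 carries two oxygen atoms and C1 and C2 share the ring's double bond. On the right-hand side stand two molecules: an open-chain diene and sulfur dioxide. The same bonds change in the two members. C8-S6 breaks and C4-S6 breaks, and S6 stands with its two oxygen atoms in sulfur dioxide. C8-C1 rises to a double bond and C2-C4 rises to a double bond, while C1-C2 drops to a single bond. The changed group sits on C1 on each side, and C1 is itself an atom whose bonds change. On the left-hand side, C1 is a ring atom next to C8, which is bonded to S6. On the right-hand side, C1 is an inner carbon of the diene, joined to the methylene end C8 and to C2.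

Either member's reaction energy is a difference between the separate, relaxed molecules of the two sides: right-hand side less left-hand side; the four reaction energies are electronic energies, computed for the gas phase; two reaction energies within 1.0 kcal/mol of each other are too close to call; otherwise the more negative one is named as the lower; the four numbers rest on the structures optimised at B3LYP-D3(BJ)/def2-SVP. The tert-butoxy member's reaction energy at B3LYP-D3(BJ)/def2-SVP amounts to 3.4 kcal/mol, the fluoro member's to -0.6 kcal/mol: a difference of 4.0 kcal/mol, and the fluoro member lies lower. For the reaction energy at B3LYP-D3(BJ)/def2-TZVP the calculation returns 9.3 kcal/mol for the tert-butoxy member and 5.6 kcal/mol for the fluoro member: a difference of 3.7 kcal/mol, and the fluoro member lies lower. The difference, the fluoro member's reaction energy less the tert-butoxy member's, is what a formal exchange would cost or give: the fluoro member's reaction forwards together with the tert-butoxy member's backwards. The step from B3LYP-D3(BJ)/def2-SVP to B3LYP-D3(BJ)/def2-TZVP changes the reaction energy of the tert-butoxy member by +5.9 kcal/mol and that of the fluoro member by +6.2 kcal/mol; that takes the difference from -4.0 kcal/mol to -3.7 kcal/mol: a change of 0.3 kcal/mol. Within the class (397 counted pairs from 293 reactions), this change of level shifts a reaction energy by 4.3 kcal/mol and the difference within a pair by 0.5 kcal/mol, median sizes; in eight pairs out of ten the difference changes by at most 1.1 kcal/mol; a lower member is named at B3LYP-D3(BJ)/def2-SVP in 300 pairs; at B3LYP-D3(BJ)/def2-TZVP that member stays lower in 274, gives way in none, and the call is too close in 26; that count includes this pair. Given a further pair from this class, take the difference as it stands at B3LYP-D3(BJ)/def2-SVP and use that value at B3LYP-D3(BJ)/def2-TZVP: eight pairs out of ten stay within 1.1 kcal/mol; of the 300 ranked pairs the ranking survives in 274; for a single reaction energy the median shift is 4.3 kcal/mol, two times the difference's 0.5 kcal/mol or more; agreement between the two settings is counted; the accuracy of either level is a separate matter. This pair's own difference changes by 0.3 kcal/mol between the two settings, within the rule's 1.1 kcal/mol; at B3LYP-D3(BJ)/def2-SVP as at B3LYP-D3(BJ)/def2-TZVP, the lower reaction energy belongs to the fluoro member.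

How often such an estimate holds was counted on some computed cases of the class; for further cases it may hold less often.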